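`N=[C:6]=[N:3]/[CH:1]=[CH:7]\N`

The bond that has to be made is C7-C6, and it is the only one that is new in the drawing. No bond is broken outright. The open chain `N=[C:6]=[N:3]/[CH:1]=[CH:7]\N` carries a terminal imino nitrogen on C6, then N3, then C1 and C7, and an amino group on C7. The product `[H]/N=[C:6]1\[N:3]=[CH:1][CH:7]1N` holds these four labelled atoms in a ring. C6 is joined to N3, N3 to C1 and C1 to C7, so the new bond C7-C6 closes a ring of four atoms, and the reacting atoms form the same ring of four at the transition state. Three bonds of the chain are redrawn in the process. C1-C7 drops to a single bond. C1-N3 rises to a double bond. N3-C6 drops to a single bond. The imino nitrogen stays doubly bonded to C6 and ends outside the ring, and the amino group stays on C7, which becomes a saturated ring carbon.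

The drawings leave several matters open. How high is the barrier for closing this ring? Where on the path does the transition state lie? Does the path run through one stage or through several? How long is C7-C6 where the bonds start to change, and how long is it near the product end?

Two conventions are needed for the discussion. For the energies, what follows is electronic energy at B3LYP-D3(BJ)/def2-SVP in the gas phase wherever nothing else is named, with each barrier counted from the minimum at the reactant end of the path. For the degree of bonding, the bond orders are of Wiberg's kind, in the IAO basis.

The path is followed from the reactant end, and the quantity to watch is the separation of C7 and C6 with its bond order. The calculation gives a point close to the start of the stretch: at 4% of the stretch of the path in which the bonds change the electronic energy at B3LYP-D3(BJ)/def2-SVP in the gas phase is 43.9 kcal/mol above the minimum at the reactant end of the path, with C7-C6 at 2.31 Å (bond order 0.12).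

The next matter is the top of the profile. According to the calculation, the transition state lies at 45% of the stretch of the path in which the bonds change. The state of the ring-closing bond there is given by the path itself: at 45% of the stretch of the path in which the bonds change the electronic energy at B3LYP-D3(BJ)/def2-SVP in the gas phase is 60.2 kcal/mol above the minimum at the reactant end of the path, with C7-C6 at 2.03 Å (bond order 0.44). As to its character, judged by how far the bond changes have come, the transition state is central. For the progress of the new bond, the calculation finds that C7-C6 reaches half of its change at 49% of the stretch of the path in which the bonds change. On the number of stages, the path has a single stage.

The height of the profile is then the figure of interest. The calculation gives a barrier of 60.2 kcal/mol in electronic energy above the minimum at the reactant end of the path at B3LYP-D3(BJ)/def2-SVP in the gas phase. A single-point treatment on the same geometries gives a barrier of 55.5 kcal/mol in electronic energy above the minimum at the reactant end of the path at ωB97M-V/def2-TZVP//B3LYP-D3(BJ)/def2-SVP in the gas phase. What these two values show is the cost of this one ring closure as modelled; nothing on rates is derived from them in this discussion.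

There remains the product side, where the point of interest is again the distance between C7 and C6 and the bond order that goes with it. Close to the end of the stretch, the calculation finds that at 94% of the stretch of the path in which the bonds change the electronic energy at B3LYP-D3(BJ)/def2-SVP in the gas phase is 36.9 kcal/mol above the minimum at the reactant end of the path, with C7-C6 at 1.71 Å (bond order 0.85).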